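`F/[CH:5]=[CH:2]/[CH:8]=[CH2:3].N#Cc1cccc([CH:7]=[O:4])c1`

One position varies in this series: the group on C5 of the diene. Eight groups are tried there, namely fluoro, methoxy, trifluoromethyl, methyl, methylthio, bromo, acetyl and hydrogen, while the aldehyde `N#Cc1cccc(C=O)c1` stays the same throughout. The fluoro member serves as the drawn example: `F/[CH:5]=[CH:2]/[CH:8]=[CH2:3].N#Cc1cccc([CH:7]=[O:4])c1>>N#Cc1cccc([C@@H:7]2[C@H:5](F)[CH:2]=[CH:8][CH2:3][O:4]2)c1`.

Every member joins the two molecules in the same way. The four-carbon chain C5, C2, C8, C3 meets the carbonyl unit C7 and O4: C5-C7 forms, C3-O4 forms, and a six-membered ring closes that holds O4, C7, C5, C2, C8 and C3. Reading the drawn structures further, C2-C8 rises to a double bond, C5-C2 and C8-C3 each drop to a single bond, and C7-O4 drops to a single bond. At the transition state of each member, the reacting atoms form a ring of six atoms.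

The varied group sits directly on a reacting atom. C5 is one end of the diene and takes the new bond to C7, while C3, the other end, carries two hydrogens in every member and takes the new bond to O4. Grouped by the atom that joins the group to C5, the members fall into five kinds. Carbon stands there in methyl, trifluoromethyl and acetyl; oxygen in methoxy, `[CH2:3]=[CH:8]/[CH:2]=[CH:5]/OC`; sulfur in methylthio, `[CH2:3]=[CH:8]/[CH:2]=[CH:5]/SC`; a halogen in fluoro and bromo; and in the hydrogen member, `[CH2:5]=[CH:2][CH:8]=[CH2:3]`, C5 is a methylene end. In the product of that member, `N#Cc1cccc([C@H:7]2[CH2:5][CH:2]=[CH:8][CH2:3][O:4]2)c1`, C5 stays a methylene group. The acetyl member, `[CH2:3]=[CH:8]/[CH:2]=[CH:5]/C(C)=O`, alone carries a carbonyl group on C5.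

Three questions stay open. How high is the barrier in each member? How far has each new bond come at the transition state? And which quantity changes from member to member along with the barrier?

Take the barriers first, in pairs. The setting, unless another is named: electronic energy, ωB97M-V/def2-TZVP//B3LYP-D3(BJ)/def2-SVP, the gas phase, with a barrier measured from the separated molecules. Each member's transition state is the endo one; the exo paths are not compared here. The first pair puts fluoro beside methoxy: the barrier in electronic energy above the separated molecules at ωB97M-V/def2-TZVP//B3LYP-D3(BJ)/def2-SVP in the gas phase for the fluoro member, 24.3 kcal/mol, is lower than that for the methoxy member, 26.6 kcal/mol. Next comes the hydrogen member beside the acetyl member: the barrier in electronic energy above the separated molecules at ωB97M-V/def2-TZVP//B3LYP-D3(BJ)/def2-SVP in the gas phase for the hydrogen member, 24.3 kcal/mol, is higher than that for the acetyl member, 22.3 kcal/mol. The members with sulfur and bromine on C5 form the third pair: the barrier in electronic energy above the separated molecules at ωB97M-V/def2-TZVP//B3LYP-D3(BJ)/def2-SVP in the gas phase for the methylthio member, 23.1 kcal/mol, and that for the bromo member, 23.4 kcal/mol, are about the same. The fourth pair holds the two groups that join C5 through a saturated carbon: the barrier in electronic energy above the separated molecules at ωB97M-V/def2-TZVP//B3LYP-D3(BJ)/def2-SVP in the gas phase for the trifluoromethyl member, 23.3 kcal/mol, and that for the methyl member, 24.1 kcal/mol, are about the same. The calculation gives a range of 4.3 kcal/mol between the lowest and the highest value of the barrier in electronic energy above the separated molecules at ωB97M-V/def2-TZVP//B3LYP-D3(BJ)/def2-SVP in the gas phase in the series.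

Now the transition states themselves. Which of the two new bonds has come further? In what follows, by bond order is meant the Wiberg bond order in the IAO basis, by charge the IAO charge, at B3LYP-D3(BJ)/def2-SVP. The transition state is central in all eight members. C3-O4 is further along than C5-C7 at the transition state of the methylthio member, with 2.33 Å for C5-C7 and 1.78 Å for C3-O4 at the transition state of the methylthio member. For comparison, C5-C7 and C3-O4 are about equally far along at the transition state of the hydrogen member, with 2.09 Å for C5-C7 and 1.97 Å for C3-O4 at the transition state of the hydrogen member. At the transition state of the trifluoromethyl member, C3-O4 and C5-C7 are about equally far along, with 2.15 Å for C5-C7 and 1.89 Å for C3-O4 at the transition state of the trifluoromethyl member.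

The atom that carries the varied group comes next. Its charge at the transition state can be read across all eight members. In rising order of the charge on C5 at the transition state: the hydrogen member, -0.29 e, and the methylthio member, -0.28 e, about the same; the acetyl member, -0.22 e, and the bromo member, -0.22 e, and the trifluoromethyl member, -0.22 e, about the same; the methyl member, -0.12 e; the methoxy member, 0.06 e; the fluoro member, 0.14 e. Does the charge on C5 at the transition state go along with the barrier here? Among the eight members, in nine of the eleven pairs that differ in both, the lower barrier in electronic energy above the separated molecules at ωB97M-V/def2-TZVP//B3LYP-D3(BJ)/def2-SVP in the gas phase goes with the more negative charge on C5 at the transition state, in the other two with the more positive; in two further pairs the barrier differs though that charge does not.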